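`CC(C)C(C)C[C:3](=O)[NH:1][CH3:9]`

The bonds to be made and broken, C3-H9, C9-H9, N1-C3 and C9-N1, all stand in this drawing: `CC(C)C(C)C[C:3](=O)[NH:1][CH3:9]>>CC(C)C(C)C[CH:3]=O.[NH:1]=[CH2:9]`. In this step, as in every member of its class, a carbon-hydrogen bond forms, a carbon-hydrogen bond breaks, a carbon-nitrogen bond breaks and a carbon-nitrogen single bond becomes a double bond; the members are steps that start from one molecule, all from two public data sets and recomputed here. In the steps of one class the same bonds change and the same ones share an atom; the members have at most 10 non-hydrogen atoms.

The reactant, `[CH3:9][NH:1][C:3](=O)CC(C)C(C)C`, is a secondary amide with ten non-hydrogen atoms: eight carbons, one oxygen and one nitrogen. Its carbonyl carbon C3 bears the oxygen, N1 and a methylene group. That methylene group is joined to a carbon bearing one methyl group, and this carbon also bears an isopropyl group. N1 bears one hydrogen, C3 and the methyl carbon C9. C9 has no other non-hydrogen neighbour, and H9 is one of its three hydrogens.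

C9-H9 breaks and the new bond C3-H9 forms, in the same step in which N1-C3, the amide bond, breaks. C9-N1 rises to a double bond. At the saddle point the reacting atoms form a ring of four atoms, running C3, N1, C9, H9.

The one molecule of reactant gives two molecules. One is the aldehyde `CC(C)C(C)C[CH:3]=O`, in which C3 bears the former H9 where the reactant had N1. The other is methanimine, `[CH2:9]=[NH:1]`, in which N1 and C9 share the new double bond, with one hydrogen on N1 and two on C9.

The two barriers are taken from the minimum at the reactant end of the path; one level serves throughout, B3LYP-D3(BJ)/def2-SVP, for geometries and harmonic frequencies too; free energies are for an ideal gas at 1 atm, 298.15 K; in this class one molecule passes through the saddle point. To reach a free energy of activation the electronic barrier is corrected for zero-point energy, for thermal enthalpy and, through minus the temperature times its change, for entropy. In electronic energy the barrier is 91.9 kcal/mol, in free energy 88.5 kcal/mol: this step's correction comes to -3.4 kcal/mol. -3.5 kcal/mol is the median correction over 83 of the class's steps, and -5.1 kcal/mol to -2.4 kcal/mol holds four in five of them; the step told here lies inside that range. Taking 3.5 kcal/mol off the electronic barrier of each of these steps gave the one in free energy to within 1.6 kcal/mol in at least four cases in five: the margin to keep. 91.9 kcal/mol less 3.5 kcal/mol leaves 88.4 kcal/mol; computed: 88.5 kcal/mol; the gap, 0.1 kcal/mol, lies inside the margin.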